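I start with what is drawn. One partner is `Br[C:1]#[N+:4][O-:2]`. It is a short chain: bromine on C1, then N4, then O2. N4 carries the formal positive charge and O2 the formal negative one. The other partner is `CO/[CH:5]=[CH:6]/[N+](=O)[O-]`. C5 bears the methoxy group. C6 bears the nitro group. The two carbons share a double bond, and the two groups stand trans across it.

Now the product, `CO[C@H:5]1[C:1](Br)=[N:4][O:2][C@@H:6]1[N+](=O)[O-]`. I trace its ring: C5, C1, N4, O2, C6, and back to C5. Five atoms. So C1-C5 forms and O2-C6 forms. In the drawing C1-N4 drops to a double bond. C5-C6 drops to a single bond. Bromine stays on C1, the methoxy group stays on C5, the nitro group stays on C6.

I write down what is open. Where on the path does the transition state lie? How high is it? Do the two new bonds change as a pair, or one and then the other? I answer none of these yet. I walk the path from the reactant end.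

I settle the conventions. For bonding, charges are IAO charges and bond orders are Wiberg bond orders in the IAO basis. For energies, the level is B3LYP-D3(BJ)/def2-SVP in the gas phase and the energies are given in electronic energy, unless something else is named; a barrier is counted from the complex of the two partners.

My opening stop is on the climb. I look at the two gaps that have to close, carbon to carbon and oxygen to carbon. In the calculation, at 26% of the stretch of the path in which the bonds change the electronic energy at B3LYP-D3(BJ)/def2-SVP in the gas phase is 18.5 kcal/mol above the complex of the two partners, with C1-C5 at 2.18 Å (bond order 0.26), O2-C6 at 2.35 Å (0.17).

Next I look for the top. As for its place, the transition state lies at 33% of the stretch of the path in which the bonds change. By that measure, judged by how far the bond changes have come, the transition state is early. The height comes out as a 19.0 kcal/mol barrier in electronic energy above the complex of the two partners at B3LYP-D3(BJ)/def2-SVP in the gas phase. On the same geometries the second method yields a 21.8 kcal/mol barrier in electronic energy above the complex of the two partners at ωB97M-V/def2-TZVP//B3LYP-D3(BJ)/def2-SVP in the gas phase.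

The height is settled. The question of sequence is still open. I have two new bonds and one ring of five reacting atoms at the saddle point. How many stages does the change take? The computed path says that along the path the bonds change in one stage. And within it, which bond moves when? Here along the path C1-C5 changes before O2-C6. I can pin that to the path itself. For the carbon-carbon bond, C1-C5 is half changed at 42% of the stretch of the path in which the bonds change. For the oxygen-carbon bond, O2-C6 is half changed at 58% of that stretch.

One stop remains, at the product end. There I look at the same two contacts again, now as ring bonds, and at where the energy has come to. Close to the end, at 98% of the stretch of the path in which the bonds change the electronic energy at B3LYP-D3(BJ)/def2-SVP in the gas phase is 23.5 kcal/mol below the complex of the two partners, with C1-C5 at 1.55 Å (bond order 0.93), O2-C6 at 1.53 Å (0.90).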